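On seeing `[H]/N=C(/C)[CH2:7][CH:3](C)/[N:1]=[N:8]\[H]`, the forecaster thought of a ring. Six atoms, H7, C7, C3, N1, N8 and H8, can be traced in a closed loop once the two hydrogens come within reach of one another. The products are `[H]/N=C(C)\[CH:7]=[CH:3]\C`, `[H][H]` and `[N:8]#[N:1]`. Reading reactant against products gives the list of changes: H8-H7 forms, C7-H7 breaks, C3-N1 breaks and N8-H8 breaks.

What has to be known to guess the height of the climb? The forecaster reasoned that two strong bonds to hydrogen would have to give way while the new bond between the two hydrogens was only partly made. It thought that a ring with two hydrogens in its chain would force the bond from C7 to H7 out of its natural direction. From the release of two stable small molecules and an alkene conjugated with the imine group, the forecaster expected a strong driving force, yet it expected a high barrier all the same.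

What has to be known to guess the lengths? The forecaster judged the bond from nitrogen to hydrogen to be the weaker of the two. It reasoned that N8 was on its way into dinitrogen, so the stretch at N8-H8 should be less than that at C7-H7.

And where on the path should the saddle point lie? The forecaster argued that the release of energy would pull it toward the reactant side, but that the stretching of both breaking bonds would make it central.

Now the calculation, geometry before energy. How long are the two bonds to hydrogen at the start? The calculation gives a C7-H7 distance of 1.11 Å at the reactant end of the path and an N8-H8 distance of 1.05 Å. How long are the changing bonds at the saddle point? There it gives lengths of 1.00 Å for H8-H7 and 1.34 Å for C7-H7 and 2.05 Å for C3-N1 and 1.36 Å for N8-H8 at the transition state. By these lengths, the guess that N8-H8 would stretch less than C7-H7 does not hold: it stretches more.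

Lengths alone do not say how far a bond has changed, and a second measure is needed. For that measure, charges are IAO charges and bond orders are Wiberg bond orders in the IAO basis, at B3LYP-D3(BJ)/def2-SVP. For the two bonds to hydrogen the calculation finds that N8-H8 and C7-H7 are about equally far along at the transition state. Over the whole ring, on average the four forming and breaking bonds stand at 47% of their change in bond order at the transition state. The calculation also gives a synchronicity of 0.92 at the transition state, and the path has a single stage.

How high is the climb? A convention must be fixed before any energy is quoted: barriers are counted from the minimum at the reactant end of the path; unless something else is named they are given in electronic energy, in the gas phase, at ωB97M-V/def2-TZVP//B3LYP-D3(BJ)/def2-SVP. The calculation gives a 35.1 kcal/mol barrier in electronic energy above the minimum at the reactant end of the path at ωB97M-V/def2-TZVP//B3LYP-D3(BJ)/def2-SVP in the gas phase. What lies at the other end? The calculation gives a reaction energy of -22.8 kcal/mol in electronic energy between the minima at the two ends of the path at ωB97M-V/def2-TZVP//B3LYP-D3(BJ)/def2-SVP in the gas phase.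

The verdicts can now be taken item by item. On the height of the climb: the blind forecast of 42.0 kcal/mol for the barrier in electronic energy above the minimum at the reactant end of the path at ωB97M-V/def2-TZVP//B3LYP-D3(BJ)/def2-SVP in the gas phase came out 6.9 kcal/mol too high. On the bond from carbon to hydrogen: the blind forecast of 1.45 Å for C7-H7 at the transition state came out 0.11 Å too long, which counts as a hit. On the bond from nitrogen to hydrogen: the forecast of 1.30 Å for N8-H8 came out 0.06 Å too short, which counts as a hit. On the place of the saddle point along the path: the blind forecast that the transition state would be central holds: the saddle point is central.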